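The bonds to be made and broken are named by the atom labels of the drawn reaction: `C1CC[CH:7]=[C:5]([CH:1]=[CH2:3])C1.[CH2:8]=[S:2]>>C1CC[C@@H:7]2[C:5](=[CH:1][CH2:3][S:2][CH2:8]2)C1`. As drawn, from left to right, this step is a hetero-Diels-Alder reaction of a diene with a thiocarbonyl compound. On the left, `[CH2:3]=[CH:1][C:5]1=[CH:7]CCCC1` is a cyclohexene with a vinyl group on its ring carbon C5: the ring double bond joins C7 and C5, and the vinyl double bond joins C1 and C3. Its partner, `[CH2:8]=[S:2]`, is thioformaldehyde, with a double bond between C8 and S2. On the right, `[CH:1]1=[C:5]2CCCC[C@H:7]2[CH2:8][S:2][CH2:3]1` is one molecule with two six-membered rings that share the C7-C5 bond. The new ring runs through C7, C5, C1, C3, S2 and C8, and its sulfur is a thioether link between C3 and C8. C7-C8 forms as a new carbon-carbon bond, and C3-S2 forms as a new carbon-sulfur bond. C7-C5 drops to a single bond, as do C1-C3 and C8-S2. C5-C1 rises to a double bond, the one double bond of the product. At the reacting atoms, C7 is a ring carbon with one hydrogen, C3 is a methylene end, C8 carries two hydrogens and S2 carries none. C7 is a stereocentre in the product, drawn with one configuration. In this class two molecules become one; a single level serves throughout, B3LYP-D3(BJ)/def2-SVP in the gas phase, for geometries and harmonic frequencies too; for both reaction energies the reactant side's energy is taken off the product side's: a difference between the separate, relaxed molecules of the two sides. This step's reaction energy: -45.4 kcal/mol in electronic energy, -40.2 kcal/mol with zero-point energy; the correction is +5.2 kcal/mol. The correction is a change in zero-point energy, the energy that every vibration keeps even at absolute zero: where two molecules join, part of their translation and rotation turns into new vibrations, which add to the product side's zero-point energy. Across all classes, over 30,156 computed steps in which two molecules become one (none larger than 28 non-hydrogen atoms), the median correction is +4.5 kcal/mol, four in five from +3.4 kcal/mol to +5.6 kcal/mol; for a similar step of a class not counted here the rule by the count of molecules says: add 4.5 kcal/mol to its electronic reaction energy; margin 1.1 kcal/mol. That count is mostly of cycloadditions, though, and a whole class of any kind can lie outside its margin. Counting this class alone, 160 steps give a median correction of +3.9 kcal/mol, four in five between +3.1 kcal/mol and +4.7 kcal/mol; this step lies over that range. On a further step of the class the estimate of the reaction energy with zero-point energy is its electronic reaction energy plus 3.9 kcal/mol, with a margin of 0.8 kcal/mol, and at least four in five of the counted corrections lie that near the median; neither margin says how accurate a reaction energy is at this level: each measures the spread of the correction. For this step the estimate by the count of molecules is -40.9 kcal/mol, the computed value -40.2 kcal/mol: 0.7 kcal/mol away, inside the count's margin of 1.1 kcal/mol. By the class's rule the estimate is -45.4 kcal/mol plus 3.9 kcal/mol, or -41.5 kcal/mol: a gap of 1.3 kcal/mol to the computed -40.2 kcal/mol, outside that rule's margin of 0.8 kcal/mol; on this step the rule by the count of molecules is the closer of the two.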